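`C/[CH:4]=[CH:7]/[CH2:1][SiH3:5]`

The one position that varies in this series is the group on C4, and four groups are tried there: methyl, phenyl, chloro and 4-(methoxycarbonyl)phenyl. The reaction common to them is written here for the methyl member: `C/[CH:4]=[CH:7]/[CH2:1][SiH3:5]>>C[C@H:4]([CH:7]=[CH2:1])[SiH3:5]`. The labels mean the same atoms in all four members. Si5 is the silicon atom of a silyl group, and in each reactant it stands on C1, the methylene end of a three-carbon chain that runs C1, C7, C4. C1 and C7 are joined by a single bond, C7 and C4 by a double bond. In each product Si5 stands on C4, at the other end of the same chain, and the double bond lies between C7 and C1, with C1 now a terminal carbon carrying two hydrogens. No atom enters or leaves, and each product is an isomer of its reactant.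

One bond forms and one breaks. Si5-C4 is the new bond, and Si5-C1 is lost. In the same step C1-C7 rises to a double bond and C7-C4 drops to a single bond.

What differs stands at one place, on C4 itself. C4 is the atom that takes up silicon, and C7 lies between it and C1, the atom that gives silicon up. Beside the methyl reactant `C/[CH:4]=[CH:7]/[CH2:1][SiH3:5]` stand `[SiH3:5][CH2:1]/[CH:7]=[CH:4]/c1ccccc1` for phenyl, `[SiH3:5][CH2:1]/[CH:7]=[CH:4]/Cl` for chloro and `COC(=O)c1ccc(/[CH:4]=[CH:7]/[CH2:1][SiH3:5])cc1` for 4-(methoxycarbonyl)phenyl. Drawn side by side, they fall into groups by the atom bound to C4. That atom is chlorine in the chloro member and carbon in the other three. Among those three, the methyl member has a carbon bearing hydrogens alone, whereas the phenyl and the 4-(methoxycarbonyl)phenyl member bind C4 to a six-carbon ring. These two differ from each other at a single site: the ester group stands on the ring carbon opposite the one bound to C4, and that site bears hydrogen in the phenyl member. In every product C4 is bound to four different partners: hydrogen, Si5, C7 and the varied group.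

Three questions stay open. How high is the barrier for each group? Which other quantity changes from member to member along with that barrier? And what does the transition state look like from one member to the next?

In this discussion, barriers are counted from the reactant at its lowest located minimum; unless something else is named they are given in electronic energy, in the gas phase, at ωB97M-V/def2-TZVP//B3LYP-D3(BJ)/def2-SVP. The calculation arranges the four members in rising order of the barrier in electronic energy above the reactant at its lowest located minimum at ωB97M-V/def2-TZVP//B3LYP-D3(BJ)/def2-SVP in the gas phase: the 4-(methoxycarbonyl)phenyl member, 46.7 kcal/mol, and the phenyl member, 47.3 kcal/mol, about the same; the methyl member, 48.8 kcal/mol; the chloro member, 49.9 kcal/mol. Across the series this amounts to a range of 3.2 kcal/mol between the lowest and the highest value of the barrier in electronic energy above the reactant at its lowest located minimum at ωB97M-V/def2-TZVP//B3LYP-D3(BJ)/def2-SVP in the gas phase in the series.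

One candidate is the energy of the reaction itself, the gap between each reactant and its isomer. Here the four members stand in rising order of the reaction energy in electronic energy between the separate, relaxed molecules of the two sides at ωB97M-V/def2-TZVP//B3LYP-D3(BJ)/def2-SVP in the gas phase: the chloro member, 2.4 kcal/mol, and the methyl member, 3.0 kcal/mol, about the same; the phenyl member, 4.4 kcal/mol, and the 4-(methoxycarbonyl)phenyl member, 4.5 kcal/mol, about the same.

Does the reaction energy go along with the barrier here?

Among the four members, in every pair that differs in both, the lower barrier in electronic energy above the reactant at its lowest located minimum at ωB97M-V/def2-TZVP//B3LYP-D3(BJ)/def2-SVP in the gas phase goes with the higher reaction energy between the separate, relaxed molecules of the two sides; in one further pair the barrier differs though the reaction energy does not.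

Now the transition state itself. Its description uses two conventions: charges are IAO charges and bond orders are Wiberg bond orders in the IAO basis, at B3LYP-D3(BJ)/def2-SVP. As a point between reactant and product, the transition state is central in all four members. Two distances describe the silicon atom there, one to C4 and one to C1. Take the breaking bond, where the optimised structures come in rising order of the length of Si5-C1 at the transition state: the methyl member, 2.32 Å; the chloro member, 2.36 Å; the phenyl member, 2.41 Å, and the 4-(methoxycarbonyl)phenyl member, 2.43 Å, about the same.

Does the Si5-C1 distance at the transition state go along with the barrier?

Among the four members, in four of the five pairs that differ in both, the lower barrier in electronic energy above the reactant at its lowest located minimum at ωB97M-V/def2-TZVP//B3LYP-D3(BJ)/def2-SVP in the gas phase goes with the longer Si5-C1 distance at the transition state, in the other one with the shorter.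

Within each member, the two distances can also be set beside each other. Which of the two silicon-carbon bonds has come further? Si5-C4 at the transition state of the methyl member, 2.30 Å, and Si5-C1, 2.32 Å, are about the same, and Si5-C1 is further along than Si5-C4 at the transition state of the methyl member. Si5-C1 at the transition state of the chloro member, 2.36 Å, is longer than Si5-C4, 2.31 Å; at the transition state of the chloro member, Si5-C1 is further along than Si5-C4. The two members with a six-carbon ring are next. Si5-C4 at the transition state of the phenyl member, 2.34 Å, is shorter than Si5-C1, 2.41 Å, and Si5-C1 is further along than Si5-C4 at the transition state of the phenyl member. Si5-C4 at the transition state of the 4-(methoxycarbonyl)phenyl member, 2.35 Å, is shorter than Si5-C1, 2.43 Å; at the transition state of the 4-(methoxycarbonyl)phenyl member, Si5-C1 is further along than Si5-C4.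

The remaining quantity is charge, read atom by atom at the transition state. For the migrating silicon, the optimised structures show a charge of 0.74 e on Si5 at the transition state of the methyl member and a charge of 0.73 e on Si5 at the transition state of the 4-(methoxycarbonyl)phenyl member. Turning to the atom that bears the varied group, the members come in rising order of the charge on C4 at the transition state: the chloro member, -0.31 e; the 4-(methoxycarbonyl)phenyl member, -0.27 e, and the methyl member, -0.27 e, and the phenyl member, -0.27 e, about the same. C1, the atom that gives up silicon, comes next. The optimised structures have a charge of -0.46 e on C1 at the transition state of the methyl member and a charge of -0.44 e on C1 at the transition state of the chloro member. Beside these stand a charge of -0.41 e on C1 at the transition state of the phenyl member and a charge of -0.40 e on C1 at the transition state of the 4-(methoxycarbonyl)phenyl member.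

Does the charge on C1 at the transition state go along with the barrier?

Among the four members, in every pair that differs in both, the lower barrier in electronic energy above the reactant at its lowest located minimum at ωB97M-V/def2-TZVP//B3LYP-D3(BJ)/def2-SVP in the gas phase goes with the less negative charge on C1 at the transition state; in one further pair the barrier differs though that charge does not.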